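For the step `c1(CCC(=O)NC2=C(C(O)=O)C[N:1](CCC[CH2:7][Br:2])CC2)cc2ccccc2cc1>>O=C(CCc1cc2ccccc2cc1)NC1=C(C[N+:1]2(CC1)[CH2:7]CCC2)C(O)=O.[Br-:2]`, how high does the barrier lie, and how long are N1-C7 and C7-Br2 in the transition state?

The forecaster reasoned that a neutral molecule would become a separated cation and anion here. The drawing shows a cyclisation in which an amine displaces bromide from its own chain. N1-C7 forms and C7-Br2 breaks. The product carries a new five-membered ring on a positively charged nitrogen, beside a bromide anion.

The forecaster reasoned that in the gas phase only the molecule itself could stabilise the developing ions. It concluded that this would push the barrier up and make the transition state late, with much ionic character on bromide. The forecaster argued that the tether would help only a little in electronic energy. It also reasoned that the five-membered closure could not reach a linear approach, and that the bent attack would cost energy through poorer orbital overlap. A fairly basic nitrogen and a primary carbon should work against that cost. The large molecule should absorb some charge, and the acid proton and the amide hydrogen might reach the departing bromide. Any internal contact in the reactant, possibly at the nitrogen lone pair, would have to be given up. For the lengths, the forecaster expected C7-Br2 to be strongly stretched at this late transition state. It expected N1-C7 to stay fairly short because ring constraints would hold it there.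

The origin of energies and geometries is a neural network potential, OrbMol v2. Throughout, the measure is gas-phase electronic energy, from the starting minimum. The calculation gives the step a 23.0 kcal/mol barrier. The blind forecast of 23.5 kcal/mol for the barrier ended up 0.5 kcal/mol too high. The step also has a reaction energy of -5.5 kcal/mol, from one end of the path to the other, with the products together as an ion pair. The path was traced from one initial conformer.

Now the two changing bonds. Here GFN2-xTB provided the bond orders, of Wiberg's kind. The saddle point shows a C7-Br2 bond order of 0.58 in the transition state and an N1-C7 bond order of 0.31. By these bond orders, the transition state lies earlier than the late one the forecaster expected.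

Turning to the lengths, the reactant has C7-Br2 measuring 1.95 Å at the path's start. The computed saddle point has C7-Br2 of length 2.47 Å at the saddle point. The forecast of 2.55 Å for C7-Br2 was 0.08 Å too long.

The new bond comes next. The product has N1-C7 of length 1.52 Å at the product end of the path. The computed saddle point shows N1-C7 at 2.04 Å at the transition state. The guess of 2.07 Å for N1-C7 came out 0.03 Å too long. The potential approximates ωB97M-V/def2-TZVPD.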